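What can be told from these structures alone: `C(/[CH:6]=[N:11]\c1ccc(F)cc1)[C@H]1CC(c2c(S1)c(Cl)ccc2O)=O.[OH:4][C:5](=O)[C@@H]1CCC[N:3]1[C:7]1=[CH:2]CCCC1>>C1CC[C@H:2](/[C:7](=[N+:3]2/[C@H]([C:5](=O)[O-:4])CCC2)C1)[C@H:6](C[C@H]1CC(=O)c2c(ccc(c2S1)Cl)O)[NH:11]c1ccc(F)cc1`? The forecaster reasoned that everything should occur in one cyclic arrangement, with C2 attacking C6 and the acid delivering H4 to N11. The change drawn is an addition of a proline enamine to an imine.

The drawing can be read without any calculation. On the reactant side, C6 is double-bonded to N11, and N11 carries the para-fluorophenyl ring. In the other molecule, C7 is double-bonded to C2 and also bonded to N3 of the five-membered proline ring. C5 is the carbon of the acid group, and H4 sits on O4. On the product side, C6-C2 and N11-H4 have formed and H4-O4 has broken. C6-N11 and C7-C2 have each dropped to a single bond, and N3-C7 has risen to a double bond. N3 carries a positive charge and O4 a negative one.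

What has to be known? The height of the barrier, and the two distances to H4 at the saddle.

The forecaster reasoned that the acid should be essential in the gas phase, because it would prevent a separation of charge. N11 should gain electron density as the new carbon-carbon bond forms, and it should become much more basic. That basicity was expected to pull H4 from O4. The forecaster pictured H4 between O4 and N11 in a short, strong contact. Handing over the proton should remain incomplete until the carbon-carbon bond had grown, since nothing around the molecules would stabilise the charges in the gas phase. H4-O4 should be stretched, and N11-H4 should stay long. For the height, the forecaster reasoned that the strong attraction of the acid to the imine should offset much of the intrinsic cost of the step, along with the attraction between the two partners.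

Now the calculation. A neural network potential named OrbMol v2 supplied both geometries and energies. Barriers count from the separated molecules, as gas-phase electronic energy.

How high is the saddle point? The computation returns a 2.5 kcal/mol barrier. The blind guess of 3.0 kcal/mol for the barrier ended up 0.5 kcal/mol too high. One starting conformer stands behind the barrier.

How do the two sides compare? The step has a reaction energy that comes to -17.1 kcal/mol between the separate, relaxed molecules of both sides.

What does the carbon skeleton look like at the transition state? The new bond has C6-C2 of length 2.27 Å in the transition structure, set against a C6-C2 distance of 1.57 Å in the path's last minimum.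

The Wiberg bond orders were taken from GFN2-xTB. How far have the bonds changed at the transition state? The optimised structure has a bond order of 0.31 for C6-C2 in the transition state, beside a bond order of 1.41 for C7-C2 and a bond order of 1.33 for N3-C7. Around the imine and the acid group there are a bond order of 1.45 for C6-N11 and a bond order of 1.37 for O4-C5. The two bonds to H4 carry a bond order of 0.23 for H4-O4 and a bond order of 0.65 for N11-H4.

Where exactly is H4? For the acid, the reference is an H4-O4 distance of 0.99 Å in the path's first minimum. Next comes an H4-O4 distance of 1.41 Å at the transition state. The guess of 1.20 Å for H4-O4 proved 0.21 Å too short.

What about the nitrogen side? The reference there is an N11-H4 distance of 1.02 Å at the product end of the path. Next comes an N11-H4 distance of 1.11 Å at the saddle. The forecast of 1.32 Å for N11-H4 ended up 0.21 Å too long. The potential approximates ωB97M-V/def2-TZVPD. To match DFT on like steps, the energy of the saddle point was lowered by three tenths of a kcal/mol. Electronic energies hold no zero-point energy, and a hydrogen moves in this step.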